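How far along its path does the saddle point of `CCOC(=O)[C:4]#[N+:2][S-:5].FC(F)(F)[C:1]#[CH:8]>>CCOC(=O)[c:4]1[n:2][s:5][cH:8][c:1]1C(F)(F)F` lie, and where does that stand among steps of its kind?

Start with the bonds that have to be made and broken. Two bonds form, C4-C1 and S5-C8. No bond breaks outright: C4-N2 and C1-C8 stay in place, and each goes down in bond order, from the triple bond drawn among the reactants to a bond of the ring drawn in the product.

As drawn, from left to right, this step is a 1,3-dipolar cycloaddition of a nitrile sulfide to an alkyne.

Now take the two molecules one at a time and read each off as drawn. The nitrile sulfide has its reacting atoms in a chain of three: C4, N2, S5. C4 is triple-bonded to N2, N2 carries the formal positive charge, and S5, bound to N2 alone, carries the formal negative charge. C4 has one other neighbour, the carbonyl carbon of an ethyl ester group, so the ester stands directly on the carbon end of the chain, while the sulfur end bears no substituent.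

The second molecule is trifluoropropyne, a terminal alkyne. Its triple bond is C1-C8. C1 bears the trifluoromethyl group, and C8 bears a single hydrogen.

Next, pair the ends. The drawn product joins C4, the carbon with the ester, to C1, the carbon with the trifluoromethyl group. It joins S5 to C8, the carbon with the hydrogen. Count the neighbours to check this: C4, C1 and C8 each go from two neighbours to three, S5 goes from one to two, and N2 keeps its two.

The product holds a five-membered ring with nitrogen and sulfur as neighbours. Going round it, one meets C4, N2, S5, C8, C1 and then C4 again. The formal charges on N2 and S5 are gone from the drawn product. The ester stays on C4, the trifluoromethyl group stays on C1 and the hydrogen stays on C8, which puts the ester and the trifluoromethyl group on adjacent ring carbons.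

Counted from the complex of the two partners, the energies are electronic, at B3LYP-D3(BJ)/def2-SVP in the gas phase; how far a bond has come is measured by the share made of its change in Wiberg bond order from end to end of the path. The barrier comes to 9.9 kcal/mol, the reaction energy to -80.8 kcal/mol. At the saddle point C4-C1 measures 2.37 Å (bond order 0.21) and S5-C8 measures 2.70 Å (bond order 0.24). The 205 steps of its class, computed alike, have a median of 18% for how far the two forming bonds have come at the saddle point, and eight of ten lie between 16% and 20%; here it is 18% on the mean: this step lies inside that span. These steps split at their median reaction energy, -75.4 kcal/mol: the more downhill half has its saddle points at a median of 17%, the other half at 19%: in this class the bonds have come less far at the saddle points of the more downhill steps; this step is of the more downhill half. Its class beside two others computed alike, in the order of their median reaction energies; each gives that median and the median of how far the bonds have come at the saddle points: this step's own class, 205 steps: -75.4 kcal/mol, 18%; 90 steps of the kind a Wolff rearrangement: -23.2 kcal/mol, 40%; 45 steps of the kind a loss of dihydrogen from a cyclohexa-1,4-diene to an arene: -3.4 kcal/mol, 47%. On a next step of this step's class allow for 2 points to either side of the class's median: eight of ten or more of its steps lie within that; less far the more downhill that next step is. This step's reaction energy is better taken from ωB97M-V/def2-TZVP, which on the same geometries gives -91.2 kcal/mol. At ωB97M-V/def2-TZVP the median reaction energy for this step's class would be about -83 kcal/mol in place of -75.4 kcal/mol. At ωB97M-V/def2-TZVP the median reaction energy for the Wolff rearrangement would be about -33 kcal/mol in place of -23.2 kcal/mol.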